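How high is the barrier when this copper complex meets this aryl bromide? We put the bromoimidazole and the bipyridine copper methoxide on the board: `COc1ccc(F)c(-c2n(-c3ccc(Cl)cc3)c(Cl)n[c:2]2[Br:4])c1F.[Cu:3]<-1(<-[n]2c(cccc2)-c2[n]1cccc2)[O:1]C>>[Cu:3]<-1([c:2]2nc(Cl)n(-c3ccc(cc3)Cl)c2-c2c(F)c(ccc2F)OC)([O:1]C)([Br:4])<-[n]2c(cccc2)-c2cccc[n]21`

The neural network potential OrbMol v2 yielded the energies and coordinates. We begin our reading at the metal. At the start Cu3 holds bipyridine and methoxide. O1 is the methoxide oxygen, and the bipyridine lends its pair of ring nitrogens to Cu3. The other partner is built on an imidazole ring. C2 belongs to that ring and carries Br4, the neighbouring ring carbon carries a fluorinated methoxyphenyl group, a ring nitrogen carries a chlorophenyl group, and a further ring carbon carries chlorine.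

As drawn, the step is an oxidative addition of an aryl halide to a neutral copper complex. By the drawing, Cu3-C2 and Cu3-Br4 form while C2-Br4 breaks. The methoxide and the bipyridine stay on Cu3 in the drawn product, which puts the imidazole carbon and the bromine on the metal beside them.

The drawing leaves several things open, and we take them in turn. Which spin state do we assign? All three points were computed as singlets. Do the partners begin apart or together? The two molecules make up a single complex at the start. Is the carbon-bromine end of the imidazole already attached to the metal? The aryl halide is not yet bound to Cu3 at the start, and its approach is part of the climb.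

Now we follow the moving atoms. How far does the breaking bond travel? C2-Br4 runs from 1.87 Å through 2.17 Å in the transition state to 2.97 Å. What do the new bonds look like along the way? Cu3-C2 is 2.02 Å in the transition structure and 1.86 Å at the end. At the saddle point Cu3-Br4 is 2.39 Å, at the end 2.32 Å. How do the angles at the metal respond? The angle C2-Cu3-Br4 moves from 58° at the saddle to 90° at the end. At the saddle point the angle O1-Cu3-C2 is 97°, at the end 87°. And what happens to the methoxide oxygen? Cu3-O1 moves from 1.91 Å at the saddle to 1.83 Å at the end.

OrbMol v2 aims to copy ωB97M-V/def2-TZVPD, and a small network taught at this level on similar steps corrected its electronic energies. Now we turn to the energies, and to our opening question. The scale is gas-phase electronic energy, from the first minimum. We arrive at a barrier of 27.7 kcal/mol. Only one starting conformer and arrangement of the partners was followed. The second minimum sits 15.4 kcal/mol above the first. We also write down a return barrier of 12.3 kcal/mol. At the end of this step one nitrogen of the chelating ligand is held only loosely by copper.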